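Start with the drawing of the starting material, `[H]/N=[CH:8]/[C:2](=C)[N:6]=[C:1](C)C`. C2 is the centre of it. It carries a terminal methylene group through a double bond, it holds the aldimine carbon C8, and it is bonded to N6. C8 bears one hydrogen and is doubly bonded to a nitrogen that has a hydrogen of its own. N6 is in turn doubly bonded to C1, and C1 carries two methyl groups.

Now the product, `[H]/N=[CH:8]/[N+:6](=[C:1](C)C)[C-:2]=C`. The aldimine carbon has moved from C2 to its neighbour N6. C2-C8 breaks and C8-N6 forms, while C2 and N6 stay bonded throughout. As drawn, N6 now has three partners and a formal positive charge, and C2 keeps only N6 and the methylene group and has a formal negative charge. No atom leaves and none arrives, so this is a rearrangement within one molecule. At the saddle point the reacting atoms C2, N6 and C8 form a ring of three atoms.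

How high is the climb for such a shift, and where does the charge-separated product end up relative to the starting imine? How much does either number move when the method is changed while the structures are kept? For what comes next, the level is B3LYP-D3(BJ)/def2-SVP in the gas phase and the energies are given in electronic energy, unless something else is named; a barrier is counted from the minimum at the reactant end of the path.

For the climb the calculation gives a 78.0 kcal/mol barrier in electronic energy above the minimum at the reactant end of the path at B3LYP-D3(BJ)/def2-SVP in the gas phase. For the change from start to product it gives a reaction energy of 55.2 kcal/mol in electronic energy between the minima at the two ends of the path at B3LYP-D3(BJ)/def2-SVP in the gas phase.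

The nearest relative by name is the same functional with the dispersion term left off. There the calculation gives a 76.9 kcal/mol barrier in electronic energy above the minimum at the reactant end of the path at B3LYP/def2-SVP//B3LYP-D3(BJ)/def2-SVP in the gas phase, and at B3LYP-D3(BJ)/def2-SVP, in electronic energy, the D3(BJ) dispersion term raises the barrier, counted from the minimum at the reactant end of the path, by 1.1 kcal/mol. The product end comes out as a reaction energy of 55.5 kcal/mol in electronic energy between the minima at the two ends of the path at B3LYP/def2-SVP//B3LYP-D3(BJ)/def2-SVP in the gas phase.

Next comes the other functional with its own basis set. The calculation gives a 79.6 kcal/mol barrier in electronic energy above the minimum at the reactant end of the path at M06-2X/def2-TZVP//B3LYP-D3(BJ)/def2-SVP in the gas phase. For the product end it gives a reaction energy of 57.0 kcal/mol in electronic energy between the minima at the two ends of the path at M06-2X/def2-TZVP//B3LYP-D3(BJ)/def2-SVP in the gas phase. As for the move against the starting method, going from B3LYP-D3(BJ)/def2-SVP to M06-2X/def2-TZVP//B3LYP-D3(BJ)/def2-SVP, in electronic energy in the gas phase, raises the barrier, counted from the minimum at the reactant end of the path, by 1.5 kcal/mol.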